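Begin at the reactant end of the path, before any bond has started to change. Two separate molecules stand there, and the reaction that joins them is drawn as `CC(C)[N:6]=[N+:8]=[N-:1].C/[CH:4]=[CH:9]/C=O>>CC(C)[N:6]1[N:8]=[N:1][C@@H:4](C)[C@@H:9]1C=O`. The step drawn here, read from left to right, is a 1,3-dipolar cycloaddition of an azide to an alkene.

What is the azide? `CC(C)[N:6]=[N+:8]=[N-:1]` is isopropyl azide, a chain of three nitrogen atoms. N6 carries the isopropyl group, through that group's central carbon, which also bears two methyl groups and one hydrogen. N8, in the middle of the chain, carries a formal positive charge, and N1, at the open end, carries a formal negative charge and no group. N6-N8 and N8-N1 are both drawn as double bonds.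

What is the alkene? `C/[CH:4]=[CH:9]/C=O` is crotonaldehyde, a chain of four carbon atoms. Its double bond C9-C4 is drawn trans. C4 bears one hydrogen and a methyl group. C9 bears one hydrogen and the aldehyde group, whose carbonyl carbon is bonded directly to C9.

Which atoms meet? The two ends of the azide chain meet the two carbons of the alkene, and two bonds form. N6-C9 is a new bond, between the nitrogen with the isopropyl group and the carbon with the aldehyde group. N1-C4 is the other new bond, between the open end of the azide and the carbon with the methyl group.

What becomes of the bonds already there? No bond breaks outright in the drawing. C9-C4 drops to a single bond. N6-N8 drops to a single bond. N8-N1 is drawn as a double bond on both sides of the arrow.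

What stands at the product end? `CC(C)[N:6]1[N:8]=[N:1][C@@H:4](C)[C@@H:9]1C=O` is a five-membered ring made of N6, N8, N1, C4 and C9, and it carries no formal charges. The isopropyl group stays on N6, the methyl group on C4 and the aldehyde group on C9. C4 and C9 are neighbours in the ring, each with one hydrogen, and both are drawn as stereocentres.

What shape do the reacting atoms take between these two ends? At the transition state they form a ring of five atoms, and the aldehyde's carbonyl group lies s-trans to the reacting double bond C9-C4.

How far along the path between the two ends does that saddle point lie?

Energies are electronic, at B3LYP-D3(BJ)/def2-SVP in the gas phase, counted from the complex of the two partners; how far a bond has come means the share made of its change in Wiberg bond order between the path's two ends. The barrier comes to 20.0 kcal/mol, the reaction energy to -15.9 kcal/mol. At the saddle point N6-C9 measures 2.13 Å (bond order 0.32) and N1-C4 measures 2.04 Å (bond order 0.43). On the mean the two forming bonds have come 39% of their way at the saddle point; the 434 steps of its class computed alike show a median of 35%, eight of ten between 26% and 39%: this step lies at the upper edge of that span, within a point of its end. Cut in two at their median reaction energy, -21.0 kcal/mol, these steps part so: the more downhill half has its saddle points at a median of 34%, the other half at 37%: in this class the bonds have come less far at the saddle points of the more downhill steps; this step is of the less downhill half. Three classes, computed alike and ordered by their median reaction energies, each with that median and, behind it, the median of how far the bonds have come at its saddle points: 273 steps of the kind a 1,3-dipolar cycloaddition of a nitrile imine to an alkene: -56.0 kcal/mol, 23%; this step's own class, 434 steps: -21.0 kcal/mol, 35%; 409 steps of the kind a retro-hetero-Diels-Alder loss of carbon dioxide from a 3,6-dihydro-2-pyranone to a diene: -0.4 kcal/mol, 53%. In this step's class the bonds have come within 9 points of the class's median in eight of ten or more of the steps: so much to allow for on a next step of the class; less far the more downhill that next step is.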